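`FC(F)(F)[C:8]#[N+:3][S-:1].COC[C:7](c1ncco1)=[O:6]`

Trifluoromethyl on C8, methoxymethyl and an oxazole ring on C7: those are the neighbours of the reacting atoms in `FC(F)(F)[C:8]#[N+:3][S-:1].COC[C:7](c1ncco1)=[O:6]>>COC[C@:7]1(c2ncco2)[S:1][N:3]=[C:8](C(F)(F)F)[O:6]1`. The step drawn here, read from left to right, is a 1,3-dipolar cycloaddition of a nitrile sulfide to a carbonyl group.

On the left, the first molecule is the nitrile sulfide. C8 carries the trifluoromethyl group and is triple-bonded to N3; N3 has a formal positive charge and is bonded to S1, which has a formal negative charge. The second molecule is a ketone. Its carbonyl carbon C7 is double-bonded to O6 and carries two further groups: the methoxymethyl group, joined through its methylene carbon, and the oxazole ring, joined through the ring carbon that stands between the ring nitrogen and the ring oxygen.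

On the right stands a single molecule, built on a five-membered ring that reads C7, S1, N3, C8, O6 and back to C7. Two bonds are new. C8-O6 forms between the nitrile sulfide carbon and the carbonyl oxygen. S1-C7 forms between the sulfur and the carbonyl carbon. O6-C7 drops to a single bond. C8-N3 is drawn as a triple bond on the left and as a double bond on the right. The product is drawn with no formal charges. C7 has four different neighbours on the right, namely O6, S1, the methoxymethyl group and the oxazole ring, and the drawing gives this centre one defined configuration.

Reaction energies are differences between the separate, relaxed molecules of the two sides; both levels are run on one set of geometries, from B3LYP-D3(BJ)/def2-SVP; electronic energies in the gas phase are used throughout. For this step the calculation gives a reaction energy of -36.8 kcal/mol at B3LYP-D3(BJ)/def2-SVP and of -46.4 kcal/mol at ωB97M-V/def2-TZVP, a shift of -9.6 kcal/mol. In this class, with 63 steps counted, the same change of level shifts the reaction energy by -8.3 kcal/mol in the median, by -10.0 kcal/mol to -6.9 kcal/mol in eight of ten; this step, one of those counted, lies inside that span. For a further step in this class, the class's rule gives that step's reaction energy at ωB97M-V/def2-TZVP as the one at B3LYP-D3(BJ)/def2-SVP less 8.3 kcal/mol, with a margin of 1.7 kcal/mol, that span's farthest reach from its median; what the margin covers is the shift's spread among the counted steps, not the error of either level. For this step the rule yields -36.8 kcal/mol less 8.3 kcal/mol, that is -45.1 kcal/mol, against -46.4 kcal/mol at ωB97M-V/def2-TZVP; the difference, 1.3 kcal/mol, is inside the margin.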